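In `C1C[C:5](=[CH2:4])[C:8](=[CH2:2])C1.CCOC(=O)[C:6]#[CH:1]>>CCOC(=O)[C:6]1=[CH:1][CH2:4][C:5]2=[C:8](CCC2)[CH2:2]1`, two carbon-carbon bonds have to be made, C4-C1 and C2-C6, and the drawing shows none that has to be broken outright. C4 and C2 are the methylene ends of `[CH2:4]=[C:5]1CCC[C:8]1=[CH2:2]`, joined by double bonds to C5 and C8 respectively, two bonded carbons of a five-membered ring. C1 and C6 are the carbons of the triple bond in `[CH:1]#[C:6]C(=O)OCC`, and the ester group stands on C6, so the new bond from C2 reaches the ester-bearing carbon and the new bond from C4 reaches the terminal one. In the product `CCOC(=O)[C:6]1=[CH:1][CH2:4][C:5]2=[C:8](CCC2)[CH2:2]1`, C5-C8 rises to a double bond, while C4-C5 and C8-C2 drop to single bonds. C1-C6 is a triple bond on the left and a double bond on the right. C6, C1, C4, C5, C8 and C2 make up a new six-membered ring, which shares C5-C8 with the five-membered ring. The step drawn here, read from left to right, is a Diels-Alder reaction with an alkyne as the dienophile. Turning an acyl group about its bond to the alkyne carbon can give more than one saddle point, and only one of them is given here, so its barrier is not shown to be the lowest; in a check of twelve reactions of ester and ketone alkynes (b3lyp-d3bj with def2-svp, three starts each, one group turned) two or three were found, the next about as high as the lowest on ten.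

The saddle point and the minima on both sides were optimised at B3LYP-D3(BJ)/def2-SVP, and at the saddle point the reacting atoms form a ring of six atoms. Every other level here is a single point on those geometries. How high is the barrier at the geometry's own level, and how far does the number differ from level to level? The setting, unless another is named: electronic energy, B3LYP-D3(BJ)/def2-SVP, the gas phase, with a barrier measured from the separated molecules. For this step the calculation finds an 8.1 kcal/mol barrier in electronic energy above the separated molecules at B3LYP-D3(BJ)/def2-SVP in the gas phase. The two sides of the drawn reaction are separated by a reaction energy that comes to -77.3 kcal/mol in electronic energy between the separate, relaxed molecules of the two sides at B3LYP-D3(BJ)/def2-SVP in the gas phase.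

The next level to ask about is B3LYP/6-31G(d). What barrier does it give for this saddle point? On those geometries it yields a 15.5 kcal/mol barrier in electronic energy above the separated molecules at B3LYP/6-31G(d)//B3LYP-D3(BJ)/def2-SVP in the gas phase. For the overall step it yields a reaction energy that comes to -70.8 kcal/mol in electronic energy between the separate, relaxed molecules of the two sides at B3LYP/6-31G(d)//B3LYP-D3(BJ)/def2-SVP in the gas phase. With B3LYP-D3(BJ)/def2-SVP as the reference, B3LYP/6-31G(d)//B3LYP-D3(BJ)/def2-SVP gives a barrier, counted from the separated molecules, that is 7.4 kcal/mol higher, in electronic energy in the gas phase.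

Then comes B3LYP/def2-SVP, which has the basis set of the geometry's own level. On the same geometries it yields a 16.4 kcal/mol barrier in electronic energy above the separated molecules at B3LYP/def2-SVP//B3LYP-D3(BJ)/def2-SVP in the gas phase. The overall step comes out as a reaction energy that comes to -70.7 kcal/mol in electronic energy between the separate, relaxed molecules of the two sides at B3LYP/def2-SVP//B3LYP-D3(BJ)/def2-SVP in the gas phase. With B3LYP-D3(BJ)/def2-SVP as the reference, B3LYP/def2-SVP//B3LYP-D3(BJ)/def2-SVP gives a barrier, counted from the separated molecules, that is 8.3 kcal/mol higher, in electronic energy in the gas phase.

The remaining level, PBE0-D3(BJ)/def2-TZVP, has another functional and another basis set. What does it give for the same saddle point? On those geometries it yields an 8.2 kcal/mol barrier in electronic energy above the separated molecules at PBE0-D3(BJ)/def2-TZVP//B3LYP-D3(BJ)/def2-SVP in the gas phase. The overall step comes out as a reaction energy that comes to -80.9 kcal/mol in electronic energy between the separate, relaxed molecules of the two sides at PBE0-D3(BJ)/def2-TZVP//B3LYP-D3(BJ)/def2-SVP in the gas phase. With B3LYP-D3(BJ)/def2-SVP as the reference, PBE0-D3(BJ)/def2-TZVP//B3LYP-D3(BJ)/def2-SVP moves the barrier, counted from the separated molecules, by no more than 0.1 kcal/mol, in electronic energy in the gas phase: the two values count as about the same. Outside that comparison, ωB97M-V/def2-TZVP, which benchmarks usually find more accurate, gives this step a barrier of 14.9 kcal/mol and a reaction energy of -74.2 kcal/mol on the same geometries.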